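`C[N-:7][N+:5]#[C:1]C(F)(F)F.Fc1cccc(C[C:2]#[CH:9])c1`

In this case the bonds change within a ring of five atoms: N7, N5, C1, C2 and C9. The step as drawn is `C[N-:7][N+:5]#[C:1]C(F)(F)F.Fc1cccc(C[C:2]#[CH:9])c1>>C[n:7]1[n:5][c:1](C(F)(F)F)[c:2](Cc2cccc(F)c2)[cH:9]1`. The step drawn here, read from left to right, is a 1,3-dipolar cycloaddition of a nitrile imine to an alkyne.

Of these five atoms, N7, N5 and C1 come from `C[N-:7][N+:5]#[C:1]C(F)(F)F`, and C2 and C9 come from `Fc1cccc(C[C:2]#[CH:9])c1`. In the former, N7 carries a methyl group and the negative formal charge, N5 carries the positive formal charge, and C1, joined to N5 by a triple bond, holds the trifluoromethyl group. In the latter, C2 and C9 share the triple bond; C9 is the terminal carbon with its hydrogen, and C2 holds the methylene group that links the alkyne to the fluorinated benzene ring.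

Two bonds form, C1-C2 and N7-C9, and these close the ring of `C[n:7]1[n:5][c:1](C(F)(F)F)[c:2](Cc2cccc(F)c2)[cH:9]1`. The drawing therefore places C9, still with its hydrogen, next to N7, and places C2 next to C1. The methyl group remains on N7, the trifluoromethyl group on C1 and the methylene group on C2, while N5 carries no substituent. C1-N5 and C2-C9 are drawn as triple bonds on the left and as ring bonds on the right.

For the energies discussed here, the level here is B3LYP-D3(BJ)/def2-SVP in the gas phase and the kind of energy electronic energy, save where another is named; a barrier is measured from the complex of the two partners. For the bonds, by bond order is meant the Wiberg bond order in the IAO basis. The path has a single stage.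

The atoms to look at are the pairs C1 and C2, and N7 and C9, which are unbonded in the reactants. 3% into the stretch of the path in which the bonds change, the electronic energy at B3LYP-D3(BJ)/def2-SVP in the gas phase stands at 8.6 kcal/mol above the complex of the two partners; C1-C2 is 2.60 Å long (bond order 0.08), N7-C9 is 2.61 Å long (0.07).

How high is the barrier on this path? The calculation gives a barrier of 11.3 kcal/mol at B3LYP-D3(BJ)/def2-SVP in the gas phase, in electronic energy, above the complex of the two partners. Beside it stands a barrier of 13.2 kcal/mol at ωB97M-V/def2-TZVP//B3LYP-D3(BJ)/def2-SVP in the gas phase, in electronic energy, above the complex of the two partners.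

Where does the transition state lie along the path? 21% of the stretch of the path in which the bonds change lies before the transition state. In terms of the bonds themselves, judged by how far the bond changes have come at the transition state, 16% on average (under 40% early, over 60% late), the transition state is early; the per cent of the stretch says where it lies on the way, which is another measure.

The atoms to look at next are again the two pairs that form the new bonds, C1 with C2 and N7 with C9. 97% into the stretch of the path in which the bonds change, the electronic energy at B3LYP-D3(BJ)/def2-SVP in the gas phase stands at 89.4 kcal/mol below the complex of the two partners; C1-C2 is 1.48 Å long (bond order 1.21), N7-C9 is 1.43 Å long (1.18). From the point at 97% of that stretch the energy has 19.1 kcal/mol yet to fall to the minimum at the product end of the path. The step as a whole has a -108.5 kcal/mol reaction energy at B3LYP-D3(BJ)/def2-SVP in the gas phase, in electronic energy, between the minima at the two ends of the path.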